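Two bonds have to be made in `CC/[CH:9]=[N+:3](\C)[CH2-:1].CO/[CH:4]=[CH:2]/C>>CC[C@H:9]1[N:3](C)[CH2:1][C@H:4](OC)[C@H:2]1C`: C9-C2 and C1-C4. As drawn, none has to be broken outright, yet two drawn double bonds are given up: C9-N3 drops to a single bond, and C2-C4 drops to a single bond. As drawn, from left to right, this step is a 1,3-dipolar cycloaddition of an azomethine ylide to an alkene.

The azomethine ylide `[CH2-:1]/[N+:3](C)=[CH:9]/CC` is a chain of three atoms, C9, N3 and C1. C9 carries the ethyl group and is doubly bonded to N3; N3 carries the methyl group and the formal positive charge; C1 is a methylene end with the formal negative charge. The alkene `C/[CH:2]=[CH:4]/OC` has its double bond between C2 and C4, with the methyl group on C2 and the methoxy group on C4. The new bonds tie C9 to the carbon that bears the methyl group and C1 to the carbon that bears the methoxy group. The product `CC[C@@H:9]1[C@H:2](C)[C@@H:4](OC)[CH2:1][N:3]1C` holds a five-membered ring with one nitrogen atom. Around that ring run N3, C1, C4, C2 and C9, and N3 keeps its methyl group while C9 keeps its ethyl group. At the transition state the reacting atoms form a ring of five atoms, and its shape is endo. Endo and exo go by the alkene's methyl group here, and not by its ether group.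

The path can now be followed. Unless the sentence names something else, read every energy as electronic energy at B3LYP-D3(BJ)/def2-SVP in the gas phase and every barrier as measured from the complex of the two partners; charges are IAO charges and bond orders are Wiberg bond orders in the IAO basis. Look at the gap between C9 and C2 and the gap between C1 and C4. 1% of the way along the stretch of the path in which the bonds change, the electronic energy at B3LYP-D3(BJ)/def2-SVP in the gas phase lies 1.1 kcal/mol above the complex of the two partners; C9-C2 measures 2.74 Å (bond order 0.08), C1-C4 measures 2.81 Å (0.09).

How high is the barrier that has to be crossed on this path? The calculation finds a barrier that comes to 3.2 kcal/mol above the complex of the two partners, in electronic energy at B3LYP-D3(BJ)/def2-SVP in the gas phase. Beside it stands a barrier that comes to 4.5 kcal/mol above the complex of the two partners, in electronic energy at ωB97M-V/def2-TZVP//B3LYP-D3(BJ)/def2-SVP in the gas phase.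

Where on the way does the transition state lie? 30% of the stretch of the path in which the bonds change lies before the transition state. At the transition state the two forming bonds stand, on average, at 23% of their change in bond order; under 40% counts as early and over 60% as late, so it is early; the per cent of the stretch measures something else, the place on the way. The path runs in one stage.

How do the two new bonds stand at the close of the stretch, in length and in energy? 100% of the way along the stretch of the path in which the bonds change, the electronic energy at B3LYP-D3(BJ)/def2-SVP in the gas phase lies 46.6 kcal/mol below the complex of the two partners; C9-C2 measures 1.68 Å (bond order 0.92), C1-C4 measures 1.70 Å (0.91). The path goes on beyond the point at 100% of that stretch: the energy there is still 11.1 kcal/mol above the minimum at the product end of the path. The step has a reaction energy that comes to -57.7 kcal/mol between the minima at the two ends of the path, in electronic energy at B3LYP-D3(BJ)/def2-SVP in the gas phase. On the same geometries the more reliable ωB97M-V/def2-TZVP puts this step's reaction energy about 7 kcal/mol lower than B3LYP-D3(BJ)/def2-SVP does, which would make it about -65 kcal/mol.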